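What does the transition state of the step `c1(F)c(-c2[c:7]([Cl:2])ncn2-c2ccc(Cl)cc2)c(F)ccc1F.c1cc[n-:1]n1>>c1cc(ccc1-n1cn[c:7](-[n:1]2nccc2)c1-c1c(F)c(ccc1F)F)Cl.[Cl-:2]` look like, and how high is its barrier?

In the substrate, C7 bears Cl2 and has two ring neighbours: a ring nitrogen with no substituent and a ring carbon that carries the trifluorophenyl group. That ring carbon is bonded to a second ring nitrogen, which carries the chlorophenyl group. The trifluorophenyl group has fluorine on both carbons beside its point of attachment. In the pyrazolide, N1 bears the formal negative charge and is bonded to the other ring nitrogen.

The step is an attack of an anion on an aromatic carbon that bears a halogen.

C7-N1 forms and C7-Cl2 breaks.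

The forecaster judged the ring of the substrate a poor electrophile, since its aryl-bearing nitrogen would donate into it. The forecaster reasoned that the nitrogen next to C7 would help only inductively. The forecaster expected the fluorinated ring to help largely by induction too. The forecaster reasoned that the pyrazolide should be a weak nucleophile because its charge would be spread over its ring. It concluded that this should be a difficult substitution. The forecaster pictured a transition state with C7-N1 well developed. It expected C7-Cl2 to be stretched noticeably, since loss of chloride should relieve the charge on the ring.

The computation shows C7-Cl2 at 1.72 Å at the reactant end. The computed saddle point shows C7-N1 at 1.87 Å and C7-Cl2 at 1.78 Å in the transition state. The drawn product has C7-N1 of length 1.40 Å at the path's end.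

For the forming bond, the blind forecast of 1.80 Å for C7-N1 in the transition structure was 0.07 Å too short. The forecast of 2.15 Å for C7-Cl2 turned out 0.37 Å too long.

The charges and the Wiberg bond orders were taken from GFN2-xTB. How far have the two bonds changed? The optimised structure sets a bond order of 0.49 for C7-N1 at the saddle point beside a bond order of 0.92 for C7-Cl2.

Which partner gives up charge? The pyrazolide has given up charge at the transition state, and the substrate has taken up charge at the transition state.

How high is the barrier? Gas-phase free energy (298 K and 1 atm, low modes after Grimme) is meant, measured from the partners' complex, except where stated. Energies and geometries stem from OrbMol v2, a neural network potential. This step carries a 31.5 kcal/mol barrier. The blind guess of 31.0 kcal/mol for the barrier was 0.5 kcal/mol too low. A single starting conformer underlies the barrier.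

Where does the step finish? The computed answer is a reaction energy of -21.1 kcal/mol, between the minima at either end, the products staying together as one complex. The potential imitates ωB97M-V with def2-TZVPD. A shift fitted to DFT on steps of this kind lowered the energy of the saddle point by three tenths of a kcal/mol.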